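`Fc1cccc([C:4]#[N+:6][O-:3])c1.CC/[CH:9]=[CH:7]/C=O`

Let us walk through this one bond by bond. Two new bonds have to be made: C4-C9 forms and O3-C7 forms. No bond is broken outright in the drawing. Here are the two partners, with their labels: `Fc1cccc([C:4]#[N+:6][O-:3])c1` and `CC/[CH:9]=[CH:7]/C=O`. You can read the rest off the structures. C4 carries the fluorinated phenyl ring and is triply bonded to N6, which bears a formal positive charge. O3 sits on N6 with a formal negative charge. In the other molecule C9 holds the ethyl group, C7 holds the aldehyde group, and a double bond joins the two carbons.

Now look at the product, `CC[C@@H:9]1[C:4](c2cccc(F)c2)=[N:6][O:3][C@H:7]1C=O`. What has become of the multiple bonds? C4-N6 drops to a double bond, and C9-C7 drops to a single bond. The formal charges on N6 and O3 are gone. Count the ring as drawn and you find five members: two carbons from the alkene, then one carbon, one nitrogen and one oxygen from the other partner. At the transition state the reacting atoms form a ring of five atoms as well, with the aldehyde carbonyl group s-cis to the reacting C9-C7 double bond.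

So what is open? Which of the two new bonds changes before the other? How high is the barrier? And where do the atoms stand as you move along the path toward the product?

Two conventions, and then we go. For everything that concerns how strongly two atoms are joined, the bond orders are of Wiberg's kind, in the IAO basis. For the energy scale, energies are given in electronic energy at B3LYP-D3(BJ)/def2-SVP in the gas phase, unless something else is named, and a barrier is counted from the complex of the two partners.

Take the order of events as the starting question. As for the sequence, along the path C4-C9 changes before O3-C7.

How high is the top of the path? The computed profile shows a 15.7 kcal/mol barrier in electronic energy above the complex of the two partners at B3LYP-D3(BJ)/def2-SVP in the gas phase. On the same geometries a second method gives an 18.4 kcal/mol barrier in electronic energy above the complex of the two partners at ωB97M-V/def2-TZVP//B3LYP-D3(BJ)/def2-SVP in the gas phase.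

Now step onto the path itself and keep your eye on two distances, the one between the two carbons and the one between oxygen and carbon. In the middle of the stretch, at 50% of the stretch of the path in which the bonds change the electronic energy at B3LYP-D3(BJ)/def2-SVP in the gas phase is 11.6 kcal/mol above the complex of the two partners, with C4-C9 at 1.91 Å (bond order 0.62), O3-C7 at 2.23 Å (0.36).

What do you look at next? Stay with the same pair of distances and the same pair of bond orders, and note on which side of the zero the energy now lies. Go on toward the product end, where the five-membered ring is closing, and you find that at 96% of that stretch the energy is -20.7 kcal/mol, with C4-C9 at 1.56 Å (bond order 0.95), O3-C7 at 1.62 Å (0.82).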